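The ring in which the bonds change holds six atoms at the saddle point of `Cl[C:1](=[CH2:7])[CH:4]=[O:9].CO[CH:2]=[CH2:3]>>CO[C@H:2]1[O:9][CH:4]=[C:1](Cl)[CH2:7][CH2:3]1`: C7, C1, C4, O9, C2 and C3. As drawn, from left to right, this step is a hetero-Diels-Alder reaction of a heterodiene with an alkene. The transition state is endo, with the methoxy group as the reference group.

Which bonds change on the way through that ring? In the first reactant, C1 carries the chlorine and is joined to the methylene carbon C7 and to C4, the carbon that holds the oxygen O9. In the second reactant, C2 carries the methoxy group and C3 is the methylene end. Two bonds form, C7-C3 and O9-C2. C1-C4 rises to a double bond. C7-C1 drops to a single bond, C4-O9 drops to a single bond, and C3-C2 drops to a single bond. The chlorine stays on C1 and the methoxy group stays on C2, and the drawn product has a six-membered ring that contains O9.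

The saddle point and the minima on both sides were optimised at B3LYP-D3(BJ)/def2-SVP, and every other level in this text is a single point on those structures. How high is the barrier at the level of the geometries, and what is the reaction energy there? Energies are given in electronic energy at B3LYP-D3(BJ)/def2-SVP in the gas phase and a barrier is counted from the separated molecules, unless something else is named. The calculation finds an 8.2 kcal/mol barrier in electronic energy above the separated molecules at B3LYP-D3(BJ)/def2-SVP in the gas phase. For the reaction as a whole it has a reaction energy of -36.2 kcal/mol in electronic energy between the separate, relaxed molecules of the two sides at B3LYP-D3(BJ)/def2-SVP in the gas phase.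

What becomes of these numbers when the basis set alone is changed, with the structures left as they are? The answer for the saddle point is an 11.7 kcal/mol barrier in electronic energy above the separated molecules at B3LYP-D3(BJ)/def2-TZVP//B3LYP-D3(BJ)/def2-SVP in the gas phase. For the two sides of the reaction, the computed value is a reaction energy of -29.4 kcal/mol in electronic energy between the separate, relaxed molecules of the two sides at B3LYP-D3(BJ)/def2-TZVP//B3LYP-D3(BJ)/def2-SVP in the gas phase. Going from B3LYP-D3(BJ)/def2-SVP to B3LYP-D3(BJ)/def2-TZVP//B3LYP-D3(BJ)/def2-SVP, in electronic energy in the gas phase, raises the barrier, counted from the separated molecules, by 3.5 kcal/mol.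

Which numbers does B3LYP/6-31G(d) give on those same structures? The single point at the saddle point comes out as a 13.7 kcal/mol barrier in electronic energy above the separated molecules at B3LYP/6-31G(d)//B3LYP-D3(BJ)/def2-SVP in the gas phase. Between reactants and product stands a reaction energy of -31.0 kcal/mol in electronic energy between the separate, relaxed molecules of the two sides at B3LYP/6-31G(d)//B3LYP-D3(BJ)/def2-SVP in the gas phase. Going from B3LYP-D3(BJ)/def2-SVP to B3LYP/6-31G(d)//B3LYP-D3(BJ)/def2-SVP, in electronic energy in the gas phase, raises the barrier, counted from the separated molecules, by 5.5 kcal/mol.

And what of PBE0-D3(BJ)/def2-SVP, a level with another name for its functional and the basis set of the geometries? Its single point at the saddle point yields a 6.3 kcal/mol barrier in electronic energy above the separated molecules at PBE0-D3(BJ)/def2-SVP//B3LYP-D3(BJ)/def2-SVP in the gas phase. Reactants and product are then separated by a reaction energy of -45.1 kcal/mol in electronic energy between the separate, relaxed molecules of the two sides at PBE0-D3(BJ)/def2-SVP//B3LYP-D3(BJ)/def2-SVP in the gas phase. Going from B3LYP-D3(BJ)/def2-SVP to PBE0-D3(BJ)/def2-SVP//B3LYP-D3(BJ)/def2-SVP, in electronic energy in the gas phase, lowers the barrier, counted from the separated molecules, by 1.9 kcal/mol.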